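For the step `O/[CH:7]=[C:2](\O)[C:8](=[O:9])[OH:1]>>O[CH:7]([OH:1])[C:2](O)=[C:8]=[O:9]`, what separates its barrier in two kinds of calculation on one set of geometries, where does the step stand among its class, and what is to be allowed for on a next step of that class? On C2 of the reactant sit a hydroxyl group and the carboxylic acid carbon C8, which bears O9 as its carbonyl oxygen and O1 as its hydroxyl oxygen; C7, joined to C2 by the double bond, bears a hydroxyl group and one hydrogen. What changes in this step is this: a carbon-oxygen bond forms, a carbon-oxygen bond breaks, a carbon-carbon single bond becomes a double bond and a carbon-carbon double bond becomes a single bond; the class of this step holds steps that start from one molecule, taken from two public data sets and computed anew, that share one pattern of such changes with it. Of a structure only the changing bonds, and which of them have an atom in common, decide on membership; 10 non-hydrogen atoms is the largest member's size.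

The reactant is an open-chain enol and a carboxylic acid in one molecule, with three carbons in a row: C7, C2 and C8. The reacting oxygen is O1, which keeps its hydrogen as it changes carbon: C7-O1 forms and C8-O1 breaks. C2-C7 drops to a single bond and C8-C2 rises to a double bond. At the saddle point C7, C2, C8 and O1 form a four-membered ring, and O9 lies outside it. The product is a ketene: C8 now bears only C2 and O9, C2 bears its hydroxyl group on the new double bond, and C7 is a saturated carbon with two hydroxyl groups and one hydrogen.

On geometries from B3LYP-D3(BJ)/def2-SVP throughout: electronic energies in the gas phase, with barriers from the minimum at the reactant end of the path. -0.1 kcal/mol: by so much this step's barrier moves from B3LYP-D3(BJ)/def2-SVP, 65.4 kcal/mol, to ωB97M-V/def2-TZVP, 65.3 kcal/mol. The 302 steps of its class computed alike show +0.7 kcal/mol in the median for that change, eight of ten between -1.5 kcal/mol and +4.4 kcal/mol: this step lies inside that span. The class's median move, +0.7 kcal/mol, is smaller than the allowance, so it is the allowance that counts; take the barrier at B3LYP-D3(BJ)/def2-SVP of a next step computed alike and add the median of its class; the barrier at ωB97M-V/def2-TZVP should lie within 3.7 kcal/mol of that: of the steps counted, eight of ten or more bear that out. With nothing added this step's barriers at B3LYP-D3(BJ)/def2-SVP and at ωB97M-V/def2-TZVP lie 0.1 kcal/mol apart; once the median is added the distance is 0.8 kcal/mol (the sum: 66.1 kcal/mol): within the allowance; on this step the median added makes the miss larger, not smaller. This step is one of the 302 steps counted.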